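At the reactant end of the path lies the open-chain cation `C/[CH:6]=[CH:7]/C(=[OH+])[CH:3]=[CH2:9]`, and a sceptic starts by reading only what is drawn. A central carbon is doubly bonded to an oxygen that carries a hydrogen and the formal positive charge. Two arms leave this carbon. One arm holds the double bond between C3 and the methylene end C9. The other holds the double bond between C7 and C6, and C6 bears the methyl group. The far ends of the two arms are C9 and C6.

The product is `C[C@@H:6]1[CH:7]=C(O)[CH+:3][CH2:9]1`. That molecule is a five-membered ring. Its oxygen is now a hydroxyl group, on a carbon doubly bonded to C7, and the formal positive charge is drawn on C3.

Setting the two drawings side by side gives the list of changes. C9-C6 forms. C9-C3 drops to a single bond. C7-C6 drops to a single bond.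

The drawings stop there. They give no energy and no route from one end to the other, and those are what has to be known. Where on the path does the transition state lie? How high is it? Does an intermediate lie between the two ends?

Any answer needs its conventions stated. Barriers are counted from the minimum at the reactant end of the path; unless something else is named they are given in electronic energy, in the gas phase, at B3LYP-D3(BJ)/def2-SVP, and by bond order is meant the Wiberg bond order in the IAO basis.

The distance to look at is C9-C6. Take a point inside the stretch where the two far ends of the arms have begun to share a bond. 50% into the stretch of the path in which the bonds change, the electronic energy at B3LYP-D3(BJ)/def2-SVP in the gas phase stands at 20.1 kcal/mol above the minimum at the reactant end of the path; C9-C6 is 2.16 Å long (bond order 0.34).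

Is that point the summit? The position of the saddle point has to be known to say so. In the calculation, the transition state comes at 60% of the stretch of the path in which the bonds change.

How high is that saddle point? The calculation gives a 21.1 kcal/mol barrier in electronic energy above the minimum at the reactant end of the path at B3LYP-D3(BJ)/def2-SVP in the gas phase. Beside it stands a 19.9 kcal/mol barrier in electronic energy above the minimum at the reactant end of the path at ωB97M-V/def2-TZVP//B3LYP-D3(BJ)/def2-SVP in the gas phase.

A place on the path is still a different thing from progress in the bonds, so the sceptic asks for that as well. How far has the new bond travelled along its own change? C9-C6 reaches half of its change at 62% of the stretch of the path in which the bonds change. Which end of the reaction, then, does the saddle point lean toward, if either? Judged by how far the bond changes have come, the transition state is central.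

Beyond the saddle point, the same two atoms remain the ones to watch. 74% into the stretch of the path in which the bonds change, the electronic energy at B3LYP-D3(BJ)/def2-SVP in the gas phase stands at 18.2 kcal/mol above the minimum at the reactant end of the path; C9-C6 is 1.84 Å long (bond order 0.69).

One question is left open from the list above: is there an intermediate on the way to the ring? Between the two ends, the path has a single stage.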